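`[H]/N=[C:8]1/[C:7](N)=[N:5][CH2:2]1`

Before any energy is trusted, it has to be clear what is happening and where. The bonds change within a ring of four atoms, C2, N5, C7 and C8, and these reacting atoms form that ring at the saddle point. The starting molecule is `[H]/N=[C:8]1/[C:7](N)=[N:5][CH2:2]1`. In it C2 is a methylene group bonded to both N5 and C8. C7 carries an amino group, and C8 carries an imine nitrogen outside the ring. The product is `N=[C:8]=[C:7](N)[N:5]=[CH2:2]`, an open chain.

What must happen to get from one drawing to the other? C2-C8 breaks, and nothing forms in its place. C7-C8 rises to a double bond. C7-N5 drops to a single bond. C2-N5 rises to a double bond. The whole step is written `[H]/N=[C:8]1/[C:7](N)=[N:5][CH2:2]1>>N=[C:8]=[C:7](N)[N:5]=[CH2:2]`.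

A sceptic now asks what a barrier for this step means at all. From which point is it counted, in what kind of energy, and on whose structures? Here is the convention: barriers are counted from the minimum at the reactant end of the path; unless something else is named they are given in electronic energy, in the gas phase, at B3LYP-D3(BJ)/def2-SVP. The saddle point and the minima on both sides were optimised at that level, and every other level named below is a single point on those structures.

How high is the barrier at each of the levels? On that question, keeping the structures of the saddle point and of the minima on both sides as B3LYP-D3(BJ)/def2-SVP gave them, the barrier in electronic energy above the minimum at the reactant end of the path in the gas phase is 34.9 kcal/mol at B3LYP-D3(BJ)/def2-SVP, 35.2 kcal/mol at B3LYP/def2-SVP, 39.8 kcal/mol at M06-2X/def2-TZVP and 40.4 kcal/mol at ωB97M-V/def2-TZVP.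

Where does the path end relative to its start? At the geometry's own level the opened chain comes with a reaction energy in electronic energy between the minima at the two ends of the path at B3LYP-D3(BJ)/def2-SVP in the gas phase that comes to 18.2 kcal/mol. Leaving out the dispersion term yields a reaction energy in electronic energy between the minima at the two ends of the path at B3LYP/def2-SVP//B3LYP-D3(BJ)/def2-SVP in the gas phase that comes to 18.2 kcal/mol. The third level in the series returns a reaction energy in electronic energy between the minima at the two ends of the path at M06-2X/def2-TZVP//B3LYP-D3(BJ)/def2-SVP in the gas phase that comes to 19.6 kcal/mol. From the fourth comes a reaction energy in electronic energy between the minima at the two ends of the path at ωB97M-V/def2-TZVP//B3LYP-D3(BJ)/def2-SVP in the gas phase that comes to 22.4 kcal/mol.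

How far does each of the other barriers stand from that of the geometry's own level? The dispersion term is the item to check at the start: at B3LYP-D3(BJ)/def2-SVP, in electronic energy, the D3(BJ) dispersion term moves the barrier, counted from the minimum at the reactant end of the path, by 0.3 kcal/mol, which counts as about the same. What of the next level in the series? There, going from B3LYP-D3(BJ)/def2-SVP to M06-2X/def2-TZVP//B3LYP-D3(BJ)/def2-SVP, in electronic energy in the gas phase, raises the barrier, counted from the minimum at the reactant end of the path, by 4.9 kcal/mol. One level remains to be asked about, and for it going from B3LYP-D3(BJ)/def2-SVP to ωB97M-V/def2-TZVP//B3LYP-D3(BJ)/def2-SVP, in electronic energy in the gas phase, raises the barrier, counted from the minimum at the reactant end of the path, by 5.5 kcal/mol.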